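I start with the drawing: `CCO[C:1](/[CH:2]=[N:4]/C)=[N+:9]=[N-:5]>>CCO[c:1]1[cH:2][n:4](C)[n:5][n:9]1`. An ethoxy group sits on C1. C1 also carries the diazo unit, with N9 bonded to it and N5 at the open end. N9 bears the positive formal charge and N5 the negative one. Next to C1 stands C2, which has one hydrogen and a double bond to N4. N4 carries a methyl group. As drawn, from left to right, this step is a ring closure of an alpha-diazoimine to a 1,2,3-triazole. One bond forms as drawn: N4-N5. The product has a five-membered ring.

The saddle point and the minima on both sides were optimised at B3LYP-D3(BJ)/def2-SVP. Every other level is a single point on those structures. I have three questions. How high is the saddle point at the geometry's own level? What do the other levels give? How far does each one stand from the geometry's own number?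

For the numbers, unless something else is named, an energy here is an electronic energy at B3LYP-D3(BJ)/def2-SVP in the gas phase, and a barrier is counted from the reactant at its lowest located minimum. At the geometry's own level, the calculation finds a 6.2 kcal/mol barrier in electronic energy above the reactant at its lowest located minimum at B3LYP-D3(BJ)/def2-SVP in the gas phase. Now the single points. With the dispersion term removed, I get a 7.3 kcal/mol barrier in electronic energy above the reactant at its lowest located minimum at B3LYP/def2-SVP//B3LYP-D3(BJ)/def2-SVP in the gas phase. I restore that term and change the basis set, which brings a 7.6 kcal/mol barrier in electronic energy above the reactant at its lowest located minimum at B3LYP-D3(BJ)/def2-TZVP//B3LYP-D3(BJ)/def2-SVP in the gas phase. A second functional enters next, and the saddle point stands at a 7.1 kcal/mol barrier in electronic energy above the reactant at its lowest located minimum at ωB97X-D/def2-SVP//B3LYP-D3(BJ)/def2-SVP in the gas phase. The last single point changes the basis set once again and yields an 8.5 kcal/mol barrier in electronic energy above the reactant at its lowest located minimum at ωB97X-D/def2-TZVP//B3LYP-D3(BJ)/def2-SVP in the gas phase.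

The two ends of the step are next. I begin at the geometry's own level with a -32.2 kcal/mol reaction energy in electronic energy between the separate, relaxed molecules of the two sides at B3LYP-D3(BJ)/def2-SVP in the gas phase. The same order of levels brings a -31.1 kcal/mol reaction energy in electronic energy between the separate, relaxed molecules of the two sides at B3LYP/def2-SVP//B3LYP-D3(BJ)/def2-SVP in the gas phase, then a -28.9 kcal/mol reaction energy in electronic energy between the separate, relaxed molecules of the two sides at B3LYP-D3(BJ)/def2-TZVP//B3LYP-D3(BJ)/def2-SVP in the gas phase. After those I reach a -38.3 kcal/mol reaction energy in electronic energy between the separate, relaxed molecules of the two sides at ωB97X-D/def2-SVP//B3LYP-D3(BJ)/def2-SVP in the gas phase, and finally a -35.2 kcal/mol reaction energy in electronic energy between the separate, relaxed molecules of the two sides at ωB97X-D/def2-TZVP//B3LYP-D3(BJ)/def2-SVP in the gas phase.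

Now the shifts, in that order. I take the dispersion term on its own: at B3LYP-D3(BJ)/def2-SVP, in electronic energy, the D3(BJ) dispersion term lowers the barrier, counted from the reactant at its lowest located minimum, by 1.2 kcal/mol. Then comes the change of basis set: in electronic energy in the gas phase, the change from B3LYP-D3(BJ)/def2-SVP to B3LYP-D3(BJ)/def2-TZVP//B3LYP-D3(BJ)/def2-SVP raises the barrier, counted from the reactant at its lowest located minimum, by 1.4 kcal/mol. I move to the second functional: in electronic energy in the gas phase, the change from B3LYP-D3(BJ)/def2-SVP to ωB97X-D/def2-SVP//B3LYP-D3(BJ)/def2-SVP moves the barrier, counted from the reactant at its lowest located minimum, by 0.9 kcal/mol, which counts as about the same. With functional and basis set both changed, in electronic energy in the gas phase, the change from B3LYP-D3(BJ)/def2-SVP to ωB97X-D/def2-TZVP//B3LYP-D3(BJ)/def2-SVP raises the barrier, counted from the reactant at its lowest located minimum, by 2.4 kcal/mol.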